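Read from the drawing, a cyano group stands on one end of the dipole and a carbamoyl group on one carbon of the alkene in `C/[N+:5]([CH2-:4])=[CH:7]/C#N.NC(=O)[CH:9]=[CH2:3]>>C[N:5]1[CH2:4][CH2:3][C@@H:9](C(N)=O)[C@H:7]1C#N`. As drawn, from left to right, this step is a 1,3-dipolar cycloaddition of an azomethine ylide to an alkene.

On the left stand two molecules. The ylide has a formal positive charge on N5 and a formal negative charge on C4, a methylene end. C7, the other end of the dipole, is joined to N5 by a double bond and bears the cyano group and one hydrogen. The alkene is a terminal one: C3 is its unsubstituted methylene end, and C9 bears the carbamoyl group and one hydrogen. On the right stands one molecule, a saturated five-membered ring that contains one nitrogen atom. Two bonds form between the two molecules: C7-C9 joins the carbon bearing the cyano group to the carbon bearing the carbamoyl group, and C4-C3 joins the two methylene ends. C9-C3 drops to a single bond. The carbon-nitrogen double bond of the ylide is drawn single in the product, and no connection between atoms on the left is lost. The formal charges on N5 and C4 are absent from the product as drawn. C7 and C9 are drawn there as stereocentres, each with a defined configuration.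

Each reaction energy is the difference between the separate, relaxed molecules of the two sides: what the product side has, less what the reactant side has; geometries, harmonic frequencies and energies are all computed at B3LYP-D3(BJ)/def2-SVP in the gas phase; the class is one in which two molecules become one. A correction of +5.7 kcal/mol leads from this step's reaction energy of -58.0 kcal/mol in electronic energy to -52.3 kcal/mol with zero-point energy. Every vibration keeps some energy even at absolute zero, its zero-point energy; where two molecules join, part of their translation and rotation turns into new vibrations, which add to the product side's zero-point energy. Over all 22,029 computed steps in which two molecules become one, whatever their class, none larger than 28 non-hydrogen atoms, the corrections centre on a median of +4.5 kcal/mol, with four in five between +3.4 kcal/mol and +5.6 kcal/mol; for a step whose class is not counted, that gives: electronic reaction energy plus 4.5 kcal/mol, margin 1.1 kcal/mol. That margin comes from the classes counted, most of them cycloadditions, and holds less often outside them. Counting this class alone, 449 steps give a median correction of +5.2 kcal/mol, four in five between +4.6 kcal/mol and +6.3 kcal/mol; the step told here stands inside that range. For a further step of the class: add 5.2 kcal/mol to its electronic reaction energy to obtain the one with zero-point energy; margin 1.1 kcal/mol, that range's farthest reach from its median; the margins told here describe the correction's spread, not the reaction energy's accuracy. For this step the count of molecules alone leads to -53.5 kcal/mol, the calculation to -52.3 kcal/mol: a gap of 1.2 kcal/mol, outside the count's margin of 1.1 kcal/mol. By the class's median, -58.0 kcal/mol plus 5.2 kcal/mol, the estimate for this step is -52.8 kcal/mol: a gap of 0.5 kcal/mol to the computed -52.3 kcal/mol, inside the class's margin of 1.1 kcal/mol; the nearer estimate is the class's.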